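Look at what sits on and next to the reacting atoms in `C=[CH:4][N:1](N)[CH:2](O)[NH:5]C>>N/[N:1]=[CH:2]/O.C=[CH:4][NH:5]C`. On the left, N1 carries an amino group, a vinyl group joined through C4, and C2. C2 also bears a hydroxyl group and N5, and N5 carries a methyl group. On the right, the vinyl group sits on N5, while the amino group stays on N1 and the hydroxyl group stays on C2.

Comparing the two sides, N5-C4 forms, N1-C4 breaks and C2-N5 breaks, and C2-N1 rises to a double bond. So one molecule comes apart into two, and the vinyl group changes nitrogen on the way. At the saddle point the reacting atoms form a ring of four atoms: N1, C2, N5 and C4.

The saddle point and the minima on both sides were optimised at B3LYP-D3(BJ)/def2-SVP in the gas phase. Every other level here is a single point on those structures. For a chemist reading this step, three things are open. How high is the barrier? How much energy lies between the two ends? And how far do those numbers differ from one level to the next?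

For the energies that come now, barriers are counted from the minimum at the reactant end of the path; unless something else is named they are given in electronic energy, in the gas phase, at B3LYP-D3(BJ)/def2-SVP. The calculation puts the step at a barrier of 70.1 kcal/mol in electronic energy above the minimum at the reactant end of the path at B3LYP-D3(BJ)/def2-SVP in the gas phase. The overall change comes to a reaction energy of 4.0 kcal/mol in electronic energy between the minima at the two ends of the path at B3LYP-D3(BJ)/def2-SVP in the gas phase.

The next level to look at keeps the basis set. The step now shows a barrier of 71.2 kcal/mol in electronic energy above the minimum at the reactant end of the path at B3LYP/def2-SVP//B3LYP-D3(BJ)/def2-SVP in the gas phase. For the overall change, this single point has a reaction energy of 3.2 kcal/mol in electronic energy between the minima at the two ends of the path at B3LYP/def2-SVP//B3LYP-D3(BJ)/def2-SVP in the gas phase.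

The last level has another functional and another basis set. Here the step shows a barrier of 68.9 kcal/mol in electronic energy above the minimum at the reactant end of the path at M06-2X/def2-TZVP//B3LYP-D3(BJ)/def2-SVP in the gas phase. The overall change stands at a reaction energy of 6.4 kcal/mol in electronic energy between the minima at the two ends of the path at M06-2X/def2-TZVP//B3LYP-D3(BJ)/def2-SVP in the gas phase. Going from B3LYP-D3(BJ)/def2-SVP to M06-2X/def2-TZVP//B3LYP-D3(BJ)/def2-SVP, in electronic energy in the gas phase, lowers the barrier, counted from the minimum at the reactant end of the path, by 1.3 kcal/mol.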